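Let us put the reactant on the board, `[H]/N=[C:3](/[C:9](=C)[C:5](=C)C)[NH2:1]`, and read off what sits where. C3 is the amidine carbon: it carries the imine nitrogen, the amino nitrogen N1 and the carbon C9. C9 bears a terminal methylene group and is joined to C5. C5 in turn bears its own methylene group and a methyl group. The products are `C=[C:5](C)[NH2:1]` and `C=[C:9]=[C:3]=N`. Comparing the two sides, the amino group moves across: C5-N1 forms, C9-C5 breaks, and C3-N1 breaks. What remains of the amidine end is a chain of cumulated double bonds, in which C3-C9 rises to a double bond. The reacting atoms N1, C3, C9 and C5 close a ring of four atoms at the transition state.

What would one expect with the structures alone? The forecaster reasoned that a four-centre exchange of this kind is costly even with the lone pair of the nitrogen to help, and it expected the products to be poorer in stabilisation than the conjugated reactant, so the barrier should be very high. On the sequence, the forecaster argued that cleaving the carbon-carbon link at the outset would leave a vinyl fragment with nothing to stabilise it, so the nitrogen should bond to C5 before C9-C5 gives way. The forecaster pictured a transient small ring whose bonds would then release, so the path should run in two stages through one transition state. Since the step was thought to cost energy overall, the forecaster expected a late transition state.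

Now we walk the path. Two conventions before any number: what follows is electronic energy at B3LYP-D3(BJ)/def2-SVP in the gas phase wherever nothing else is named, with each barrier counted from the minimum at the reactant end of the path, and bond orders are Wiberg bond orders in the IAO basis and charges are IAO charges.

We start at the reactant end of the stretch and look at where N1 stands relative to C5, and at the two bonds that are to be cleaved. In the calculation, 1% into the stretch of the path in which the bonds change, the electronic energy at B3LYP-D3(BJ)/def2-SVP in the gas phase stands at 26.3 kcal/mol above the minimum at the reactant end of the path; C5-N1 is 2.23 Å long (bond order 0.06), C9-C5 is 1.53 Å long (0.98), C3-N1 is 1.42 Å long (1.06).

From here we keep our eyes on the same three bonds and move on to the top of the profile. Where along the stretch does it lie? The computed path says that the transition state comes at 48% of the stretch of the path in which the bonds change. At that place the ring of four atoms is what there is to look at: 48% into the stretch of the path in which the bonds change, the electronic energy at B3LYP-D3(BJ)/def2-SVP in the gas phase stands at 94.2 kcal/mol above the minimum at the reactant end of the path; C5-N1 is 1.53 Å long (bond order 0.86), C9-C5 is 1.98 Å long (0.47), C3-N1 is 1.55 Å long (0.80).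

How do the three bonds stand relative to one another there? For the new bond and the carbon-carbon bond, at the transition state, C5-N1 is further along than C9-C5. For the two bonds to nitrogen, C5-N1 is further along than C3-N1 at the transition state.

As to the sequence, the blind forecast that C5-N1 would change before C9-C5 along the path holds: along the path C5-N1 changes before C9-C5. The remaining bond of the ring is C3-N1, and along the path C3-N1 lags behind C9-C5.

On the position of the saddle point, the blind forecast that the transition state would be late does not hold: judged by how far the bond changes have come, the transition state is central. The forecast that the path would run in two stages does not hold: the path has a single stage.

That leaves the height. The path's own top corresponds to a barrier in electronic energy above the minimum at the reactant end of the path at B3LYP-D3(BJ)/def2-SVP in the gas phase that comes to 94.2 kcal/mol. A single-point energy on the same geometries yields a barrier in electronic energy above the minimum at the reactant end of the path at ωB97M-V/def2-TZVP//B3LYP-D3(BJ)/def2-SVP in the gas phase that comes to 97.8 kcal/mol. For the height, then, the blind forecast of 55.0 kcal/mol for the barrier in electronic energy above the minimum at the reactant end of the path at B3LYP-D3(BJ)/def2-SVP in the gas phase lies 39.2 kcal/mol under the calculated value.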